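`COC(=O)[C:4]1=[C:1](C=O)[C@@H:5]2O[C@H:2]1[CH:7]=[CH:9]2`

I start with the drawing. The ester group sits on C4 and the formyl group on C1, and these two carbons share a ring double bond. C5 and C2 are the bridgehead carbons. Each carries one hydrogen, and the ring oxygen links them. C7 and C9 carry only hydrogens and share the other ring double bond. Here is the step: `COC(=O)[C:4]1=[C:1](C=O)[C@@H:5]2O[C@H:2]1[CH:7]=[CH:9]2>>COC(=O)[c:4]1[c:1](C=O)[cH:5]o[cH:2]1.[CH:9]#[CH:7]`. Two bonds must break, C5-C9 and C2-C7. C7 and C9 leave as the alkyne. C5, the oxygen, C2, C4 and C1 stay behind as a five-membered ring.

The step drawn here, read from left to right, is a retro-Diels-Alder loss of an alkyne from a 7-oxanorbornadiene to a furan.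

The saddle point and the minima on both sides were optimised at B3LYP-D3(BJ)/def2-SVP. Every other level here is a single point on those geometries. I have two questions. What does each change of level do to the barrier? And how high is the barrier at each level? Unless something else is named, an energy here is an electronic energy at B3LYP-D3(BJ)/def2-SVP in the gas phase, and a barrier is counted from the reactant at its lowest located minimum.

I take the shifts now. I begin by keeping the functional and changing the basis set. Set against B3LYP-D3(BJ)/def2-SVP, B3LYP-D3(BJ)/6-31G(d)//B3LYP-D3(BJ)/def2-SVP raises the barrier, counted from the reactant at its lowest located minimum, by 2.0 kcal/mol, both in electronic energy in the gas phase. Next I return to the basis set of the optimisation and change the functional. Set against B3LYP-D3(BJ)/def2-SVP, ωB97X-D/def2-SVP//B3LYP-D3(BJ)/def2-SVP raises the barrier, counted from the reactant at its lowest located minimum, by 6.5 kcal/mol, both in electronic energy in the gas phase. The last level keeps that second functional and takes a third basis set. Set against B3LYP-D3(BJ)/def2-SVP, ωB97X-D/def2-TZVP//B3LYP-D3(BJ)/def2-SVP raises the barrier, counted from the reactant at its lowest located minimum, by 5.2 kcal/mol, both in electronic energy in the gas phase.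

Now for the barriers themselves, in the same order. I start from the level of the optimisation, with a barrier of 36.8 kcal/mol in electronic energy above the reactant at its lowest located minimum at B3LYP-D3(BJ)/def2-SVP in the gas phase. Beside it I set a barrier of 38.7 kcal/mol in electronic energy above the reactant at its lowest located minimum at B3LYP-D3(BJ)/6-31G(d)//B3LYP-D3(BJ)/def2-SVP in the gas phase. The next entry in my notes is a barrier of 43.2 kcal/mol in electronic energy above the reactant at its lowest located minimum at ωB97X-D/def2-SVP//B3LYP-D3(BJ)/def2-SVP in the gas phase. I close the row with a barrier of 42.0 kcal/mol in electronic energy above the reactant at its lowest located minimum at ωB97X-D/def2-TZVP//B3LYP-D3(BJ)/def2-SVP in the gas phase.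

One question remains. What separates the two ends of the step, once the furan and the alkyne have parted? I write down a 15.5 kcal/mol reaction energy in electronic energy between the separate, relaxed molecules of the two sides at B3LYP-D3(BJ)/def2-SVP in the gas phase. Then I add an 18.8 kcal/mol reaction energy in electronic energy between the separate, relaxed molecules of the two sides at B3LYP-D3(BJ)/6-31G(d)//B3LYP-D3(BJ)/def2-SVP in the gas phase. After that comes a 19.1 kcal/mol reaction energy in electronic energy between the separate, relaxed molecules of the two sides at ωB97X-D/def2-SVP//B3LYP-D3(BJ)/def2-SVP in the gas phase. My last entry is a 15.5 kcal/mol reaction energy in electronic energy between the separate, relaxed molecules of the two sides at ωB97X-D/def2-TZVP//B3LYP-D3(BJ)/def2-SVP in the gas phase.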